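In the alkene `C[C:7](C)=[CH:9]C(F)(F)F`, two methyl groups sit on C7, while C9 carries one hydrogen and a trifluoromethyl group; in the sulfine `[CH2:3]=[S+:2][O-:1]`, C3 is a methylene end doubly bonded to S2, which bears a formal positive charge and is singly bonded to O1, which bears a formal negative charge. The whole step is drawn as `[CH2:3]=[S+:2][O-:1].C[C:7](C)=[CH:9]C(F)(F)F>>C[C:7]1(C)[O:1][S:2][CH2:3][C@@H:9]1C(F)(F)F`. The step drawn here, read from left to right, is a 1,3-dipolar cycloaddition of a sulfine (a thiocarbonyl oxide) to an alkene. The product `C[C:7]1(C)[O:1][S:2][CH2:3][C@@H:9]1C(F)(F)F` is one neutral molecule built on a ring of five atoms: one oxygen, one sulfur and three carbons. Two bonds form. C3-C9 is a new bond, joining the methylene end of the sulfine to the alkene carbon with the trifluoromethyl group. O1-C7 is a new bond, joining the oxygen of the sulfine to the alkene carbon with the two methyl groups. C3-S2 drops to a single bond, and C9-C7 drops to a single bond. Neither formal charge appears on the product side, where S2 has single bonds to O1 and C3. In the ring, C7 has no hydrogen, and C9 is drawn as a stereocentre with a defined configuration. The two levels differ in how the energy is computed, not in the structures: the geometries are those of B3LYP-D3(BJ)/def2-SVP; a reaction energy is the difference between the separate, relaxed molecules of the two sides; the energies are electronic, in the gas phase. From B3LYP-D3(BJ)/def2-SVP to ωB97M-V/def2-TZVP this step's reaction energy goes from -48.2 kcal/mol to -38.6 kcal/mol, a shift of +9.6 kcal/mol. In this class, with 512 steps counted, the median shift is +8.1 kcal/mol and eight of ten fall between +6.5 kcal/mol and +9.6 kcal/mol; this step, one of those counted, lies at the upper end of that span. Given a further step of the class, the reaction energy at ωB97M-V/def2-TZVP is estimated as the one at B3LYP-D3(BJ)/def2-SVP plus 8.1 kcal/mol, give or take 1.6 kcal/mol (how far that span reaches from its median); it is the shift's spread that the margin measures: how near either level comes to the true value is another matter. Worked on this step, -48.2 kcal/mol plus 8.1 kcal/mol makes -40.1 kcal/mol; the value computed at ωB97M-V/def2-TZVP is -38.6 kcal/mol; the difference, 1.5 kcal/mol, is inside the margin.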